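Let us look at what is drawn before we ask for any energy. The reactant is `C[C:4](=[CH2:1])[C:9](O)(O)[NH:7]C`. C9 bears two hydroxyl groups and the methylamino nitrogen N7, and it is bonded to C4. C4 bears a methyl group and is doubly bonded to the terminal methylene C1. All four reacting atoms of both channels sit in this small corner of the molecule.

Now the fork. In channel 2, `C[C:4](=[CH2:1])[C:9](O)(O)[NH:7]C>>C[C:4]([CH2:1][NH:7]C)=[C:9](O)O`, the bond C1-N7 forms and N7-C9 breaks; as drawn, C1-C4 drops to a single bond and C9-C4 rises to a double bond. The product `CNCC(C)=C(O)O` has both hydroxyl groups on a doubly bonded carbon. In channel 1, `C[C:4](=[CH2:1])[C:9](O)(O)[NH:7]C>>C[C:4]1([NH:7]C)[CH2:1][C:9]1(O)O`, the bonds C9-C1 and N7-C4 form, C9-N7 breaks, and C4-C1 drops to a single bond. The product `C[NH:7][C:4]1(C)[CH2:1][C:9]1(O)O` holds a ring of three carbons, with the methyl and amino groups on C4. In each channel the reacting atoms form a ring of four atoms at the transition state.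

What would one say from the drawings alone? The forecaster reasoned that in channel 2 the lone pairs of the two hydroxyl groups would support positive character growing on C9. It thought that the same oxygens would conjugate with the new double bond of the product, and that the nitrogen would land on an open terminal methylene. For channel 1 the forecaster argued that a shift of nitrogen to the neighbouring carbon and the closure of a three-membered ring would have to be done in one motion, with badly bent bonds at the saddle point. It reasoned that this product would lack the conjugation of the other. The forecaster expected that channel 2 would have the clearly lower barrier.

Before any energy goes on the board, the convention: barriers are counted from the reactant as the data set optimised it on its own; unless something else is named they are given in electronic energy, in the gas phase, at B3LYP-D3/TZVP. The energies are the RGD1 data set's own, at B3LYP-D3/TZVP; the set assigned each saddle point to its reaction with a trained classifier and reports no path followed from any of them at a DFT level; bond orders and charges are ours, at B3LYP-D3(BJ)/def2-SVP on the data set's geometries. On which barrier lies below the other: the blind forecast that channel 2 would have the lower barrier holds: the barrier in electronic energy at B3LYP-D3/TZVP in the gas phase (above the reactant as the data set optimised it on its own) on channel 2, 73.1 kcal/mol, is lower than that on channel 1, 74.2 kcal/mol. As for the size of the gap, the blind forecast of 10.0 kcal/mol for the gap by which channel 2 would lie below the other, both barriers taken in electronic energy at B3LYP-D3/TZVP in the gas phase (above the reactant as the data set optimised it on its own), came out 8.9 kcal/mol too large.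

Next we look at each saddle point in turn, and for that we need one definition: the bond orders are of Wiberg's kind, in the IAO basis, at B3LYP-D3(BJ)/def2-SVP on the data set's geometries. The optimised structure for channel 2 shows C1-N7 at 1.77 Å and N7-C9 at 1.68 Å at the transition state of channel 2. On how much of its change each bond has made: C1-N7 has made 66% of its change in bond order, and N7-C9 has made 27% of its change in bond order. At the transition state of channel 2, N7-C9 is less advanced than C1-N7.

For channel 1 three bonds are to be read, and the geometry has C9-C1 at 2.36 Å and N7-C4 at 1.74 Å and C9-N7 at 2.23 Å at the transition state of channel 1. In bond order, C9-N7 has made 82% of its change in bond order, N7-C4 has made 59% of its change in bond order, and C9-C1 has made 13% of its change in bond order. Setting the two nitrogen bonds side by side, at the transition state of channel 1, C9-N7 is further along than N7-C4. For the ring-closing carbon-carbon bond, at the transition state of channel 1, N7-C4 is further along than C9-C1.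

Where does each saddle point stand between its two sides? In the calculation, the transition state is central in both channels. For the two products, the reaction energy in electronic energy at B3LYP-D3/TZVP in the gas phase (between the molecules of the two sides, each as the data set optimised it on its own) on channel 1, 13.9 kcal/mol, is higher than that on channel 2, -4.0 kcal/mol.

What remains is the outcome. Between the two barriers, the barrier in electronic energy at B3LYP-D3/TZVP in the gas phase (above the reactant as the data set optimised it on its own) of channel 2 lies 1.1 kcal/mol below that of channel 1. No winner is named among these channels: the data set holds further channels from this reactant that are not told here.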